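The bonds to be made and broken are read from `C=[C:2]([N:6]=[C:8]=O)[N:3](C)N>>C=[C:2]=[N:6][C:8](=O)[N:3](C)N`: N3-C8 forms and N3-C2 breaks. A carbon-nitrogen bond forms, a carbon-nitrogen bond breaks, a carbon-nitrogen single bond becomes a double bond and a carbon-nitrogen double bond becomes a single bond: this pattern the step shares with the other members of its class, steps that start from one molecule, all from a public data set, all recomputed alike. The class takes in which changing bonds share an atom and leaves out all else in a structure; in size the members go up to 10 non-hydrogen atoms. The reactant is an alkene with a methylene end at one carbon, and its other carbon, C2, carries two nitrogen substituents. One substituent is an isocyanate group attached through N6, with N6 doubly bonded to C8 and C8 doubly bonded to an oxygen atom. The other substituent is a hydrazine unit attached through N3 by a single bond, and N3 carries a methyl group and an amino group. C8 has no bond to N3 in the reactant, and the two atoms are linked through C2 and N6 by a chain of three bonds. At the saddle point the reacting atoms C2, N6, C8 and N3 form a ring of four atoms. In the same step N6-C8 drops to a single bond and C2-N6 rises to a double bond. The product is a ketenimine: C2 now bears two double bonds, one to the methylene carbon and one to N6, while C8 is a carbonyl carbon bearing N6 and N3. Electronic energies in the gas phase, barriers from the minimum at the reactant end of the path; both levels on geometries from B3LYP-D3(BJ)/def2-SVP. 49.1 kcal/mol at B3LYP-D3(BJ)/def2-SVP, 46.9 kcal/mol at ωB97M-V/def2-TZVP: this step's barrier moves by -2.2 kcal/mol between the two. Of its class 116 steps are computed alike: for them that move has a median of -1.3 kcal/mol, and eight of ten lie between -3.4 kcal/mol and +0.4 kcal/mol: this step lies inside that span. The class moves by -1.3 kcal/mol in the median, by less than its allowance; on a single step the median may help or not; for a next step computed alike expect the barrier at ωB97M-V/def2-TZVP within 2.1 kcal/mol of its barrier at B3LYP-D3(BJ)/def2-SVP plus the class's median: in the class itself that held for eight of ten or more of the steps. With nothing added this step's barriers at B3LYP-D3(BJ)/def2-SVP and at ωB97M-V/def2-TZVP lie 2.2 kcal/mol apart; the class's median added gives a sum of 47.8 kcal/mol, 0.9 kcal/mol away: within the allowance. This step is itself among the 116 steps counted.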